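In `COc1cccc([C:8](=[O:3])[CH2:7][B:6](C)C)c1>>COc1cccc([C:8]([O:3][B:6](C)C)=[CH2:7])c1`, B6-O3 forms and B6-C7 breaks. The step drawn here, read from left to right, is a 1,3-shift of boron from carbon to oxygen in an alpha-boryl ketone. The reactant, `COc1cccc([C:8](=[O:3])[CH2:7][B:6](C)C)c1`, is a single molecule, and the whole change takes place within it. It is a ketone: C8 bears O3 by a double bond and has two further neighbours, the methylene carbon C7 and a benzene ring. That ring carries a methoxy group meta to C8, and ring and methoxy group are the same on both sides of the arrow. C7 bears two hydrogens and is bonded to C8 and to the boron atom B6. B6 has three carbon neighbours, C7 and two methyl groups, and three bonds in all; the drawing gives it no formal charge, and gives none to any other atom. O3 and B6 are the two ends of a chain of four atoms, O3, C8, C7, B6, and the reactant has no bond between these ends. Two of the bonds along that chain change their order: C7-C8 rises to a double bond and C8-O3 drops to a single bond. The two hydrogens stay on C7. What is new in the product, `[CH2:7]=[C:8]([O:3][B:6](C)C)c1cccc(OC)c1`, is the link from O3 to B6 and the terminal methylene group: O3 now bridges C8 and B6, B6 bears O3 and two methyl groups, and C7 has C8 as its one neighbour other than hydrogen. The geometries come from B3LYP-D3(BJ)/def2-SVP; the barriers, electronic energies in the gas phase, count from the reactant at its lowest located minimum. The barrier of this step: 8.6 kcal/mol at M06-2X/def2-TZVP; 9.1 kcal/mol at ωB97M-V/def2-TZVP; the move, +0.5 kcal/mol. Its class, 50 steps computed alike, has a median of +0.5 kcal/mol for that change, with eight of ten from +0.1 kcal/mol to +1.0 kcal/mol: this step lies inside that span. A small median move, +0.5 kcal/mol: what counts on a next step of this class computed alike is the allowance, 0.5 kcal/mol around the barrier at M06-2X/def2-TZVP with the median added: it held in eight of ten or more of these steps. For this step the sum is 9.1 kcal/mol and the barrier at ωB97M-V/def2-TZVP 9.1 kcal/mol: 0.0 kcal/mol apart, within the allowance; with nothing added the two barriers lie 0.5 kcal/mol apart; this step is one of the 50 steps counted.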